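`C[C:7]#[CH:3].Clc1cccc([S:6][OH:2])c1`

The bonds to make are C3-H2 and C7-S6, the bond to break is O2-H2, and the reaction as drawn is `C[C:7]#[CH:3].Clc1cccc([S:6][OH:2])c1>>C[C:7](=[CH2:3])[S@:6](c1cccc(Cl)c1)=[O:2]`. As drawn, from left to right, this step is a syn addition of a sulfenic acid to an alkyne over five centres, giving the vinyl sulfoxide. On the left, C7 carries the methyl group and C3 is the alkyne end with its own hydrogen, while S6 carries the chlorinated aryl ring and O2, and O2 carries H2. On the right, the former H2 is bonded to C3, which has become a methylene end, and S6 is bonded to C7 and still holds the aryl ring and O2. C3-C7 is drawn triple on the left and double on the right, and O2-S6 is drawn single on the left and double on the right.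

Anyone planning this reaction wants one figure for the barrier, yet the same saddle point can be quoted as several, all correct. How high does the saddle point stand above the two separated molecules? What happens to that figure when zero-point energy, enthalpy and free energy are brought in one after another? What does the handling of soft vibrations do to it, and what does the standard state do? And where does the step end up?

Start with the bare electronic energy. For the numbers that come now, the level is ωB97M-V/def2-TZVP//B3LYP-D3(BJ)/def2-SVP in the gas phase, the energies are given in electronic energy and a barrier is counted from the separated molecules, unless something else is named. The step then faces a 13.3 kcal/mol barrier above the separated molecules, in electronic energy at ωB97M-V/def2-TZVP//B3LYP-D3(BJ)/def2-SVP in the gas phase.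

Zero-point energy goes on top next. That leaves the step with an 11.7 kcal/mol barrier above the separated molecules, in electronic energy with zero-point energy at ωB97M-V/def2-TZVP//B3LYP-D3(BJ)/def2-SVP in the gas phase. Enthalpy comes next, and the step has an 11.0 kcal/mol barrier above the separated molecules, in enthalpy at ωB97M-V/def2-TZVP//B3LYP-D3(BJ)/def2-SVP in the gas phase.

Free energy is the kind I turn to when planning a reaction. The plain version of it comes to a 23.1 kcal/mol barrier above the separated molecules, in free energy (harmonic, 1 atm) at ωB97M-V/def2-TZVP//B3LYP-D3(BJ)/def2-SVP in the gas phase. Seen as a shift, at B3LYP-D3(BJ)/def2-SVP in the gas phase, free energy (harmonic, 1 atm) in place of electronic energy raises the barrier, counted from the separated molecules, by 9.8 kcal/mol.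

The treatment of low modes after Grimme places each vibration's entropy between that of a harmonic oscillator and that of a free rotor, closer to the rotor the softer the vibration, and it keeps zero-point energy and enthalpy harmonic. With that treatment the step has a 23.7 kcal/mol barrier above the separated molecules, in free energy (low modes after Grimme, 1 atm) at ωB97M-V/def2-TZVP//B3LYP-D3(BJ)/def2-SVP in the gas phase.

That leaves the standard state. Changing it gives a 21.2 kcal/mol barrier above the separated molecules, in free energy (harmonic, 1 M) at ωB97M-V/def2-TZVP//B3LYP-D3(BJ)/def2-SVP in the gas phase. For the Grimme treatment, the same change gives a 21.8 kcal/mol barrier above the separated molecules, in free energy (low modes after Grimme, 1 M) at ωB97M-V/def2-TZVP//B3LYP-D3(BJ)/def2-SVP in the gas phase.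

Then there is the question of where the step leads. The step ends at a -20.6 kcal/mol reaction energy between the minima at the two ends of the path, in electronic energy at ωB97M-V/def2-TZVP//B3LYP-D3(BJ)/def2-SVP in the gas phase. The calculation also has a -14.0 kcal/mol reaction energy between the minima at the two ends of the path, in electronic energy at B3LYP-D3(BJ)/def2-SVP in the gas phase.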